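`FC(F)[CH2:1][OH:5].FC(F)[C:4](c1ccco1)=[O:3]`

Start with what sits on the reacting atoms. C1 carries a difluoromethyl group, the hydroxyl oxygen O5 with its H5, and H1 among its hydrogens. C4 is the carbonyl carbon, with O3 double-bonded to it, a difluoromethyl group on one side and a furan ring on the other. Each partner has the same fluorinated group next to its reacting carbon. The step as drawn: `FC(F)[CH2:1][OH:5].FC(F)[C:4](c1ccco1)=[O:3]>>FC(F)[CH:1]=[O:5].FC(F)[C@@H:4](c1ccco1)[OH:3]`. The step drawn here, read from left to right, is an uncatalysed transfer of two hydrogens from an alcohol to a carbonyl group. On the right, C1 is an aldehyde carbon and C4 is an alcohol carbon bearing the former H1, with the former H5 on O3. H1-C1 and O5-H5 break, while H1-C4 and H5-O3 form. C1-O5 rises to a double bond and C4-O3 drops to a single bond.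

The forecaster reasoned that no metal or acid would be there to polarise the carbonyl. It reasoned that the difluoromethyl group on C1 would make H1 harder to release and raise the barrier. It reasoned that the same group on C4 would make C4 a better acceptor and should lower the barrier somewhat. The forecaster expected the furan ring to stabilise the ketone, so the transition state should lie midway along the path. It judged the shift of H5 between the oxygens to be the easier event and expected the shift of H1 between the carbons to define the saddle. It concluded that H5-O3 should change ahead of H1-C1 and that the passage would run in two stages.

Now the calculation. For these notes, unless something else is named, an energy here is an electronic energy at B3LYP-D3(BJ)/def2-SVP in the gas phase and a barrier is counted from the complex of the two partners. Likewise, the bond orders are of Wiberg's kind, in the IAO basis.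

Where does the transition state lie? The transition state is reached at 40% of the stretch of the path in which the bonds change. For the balance of the four bonds there, the blind forecast that the transition state would be central holds: at the transition state the four forming and breaking bonds stand, on average, at 54% of their change in bond order; under 40% counts as early and over 60% as late, so it is central; the per cent of the stretch measures something else, the place on the way. Look at H1 and H5 at the saddle. At the transition state, H1-C1 and H1-C4 are about equally far along, and at the transition state, H5-O3 and O5-H5 are about equally far along.

How high is the climb? The calculation gives a barrier that comes to 40.8 kcal/mol above the complex of the two partners, in electronic energy at ωB97M-V/def2-TZVP//B3LYP-D3(BJ)/def2-SVP in the gas phase. Beside it stands a barrier that comes to 35.5 kcal/mol above the complex of the two partners, in electronic energy at B3LYP-D3(BJ)/def2-SVP in the gas phase. The blind forecast of 37.0 kcal/mol for the barrier in electronic energy above the complex of the two partners at B3LYP-D3(BJ)/def2-SVP in the gas phase turned out 1.5 kcal/mol too high, which counts as a hit.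

Do the bonds change together or one after the other? Along the path H5-O3 and H1-C4 change together. For the sequence, the blind forecast that H5-O3 would change before H1-C1 along the path stays open: the calculation does not settle it. The forecast that the path would run in two stages does not hold: along the path the bonds change in one stage.

Watch H1 between C1 and C4: 50% into the stretch of the path in which the bonds change, the electronic energy at B3LYP-D3(BJ)/def2-SVP in the gas phase stands at 31.9 kcal/mol above the complex of the two partners; H1-C4 is 1.19 Å long (bond order 0.67), H5-O3 is 1.01 Å long (0.67), H1-C1 is 1.53 Å long (0.23), O5-H5 is 1.44 Å long (0.20). Now O5 and O3 around H5: 95% into that stretch the energy stands at 23.1 kcal/mol; H1-C4 is 1.11 Å long (bond order 0.84), H5-O3 is 0.98 Å long (0.79), H1-C1 is 1.84 Å long (0.07), O5-H5 is 1.77 Å long (0.08). At 95% of that stretch the path is not yet at its end: the energy there lies 12.0 kcal/mol above the minimum at the product end of the path. The step has a reaction energy that comes to 11.1 kcal/mol between the minima at the two ends of the path, in electronic energy at B3LYP-D3(BJ)/def2-SVP in the gas phase.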